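`C/[CH:4]=[C:7](/C)[NH:6][CH:1](N)[CH3:2]`

C1 of `C/[CH:4]=[C:7](/C)[NH:6][CH:1](N)[CH3:2]` carries an amino group, a hydrogen and the methyl carbon C2, and it is joined to the nitrogen N6, which bears a hydrogen and links C1 to C7; C7 bears a methyl group and a double bond to C4, and C4 bears a hydrogen and a methyl group of its own. The step leads to `C[CH:4](/[C:7](C)=[NH+:6]/[CH-:1]N)[CH3:2]`. What changes in this step is this: a carbon-carbon bond forms, a carbon-carbon bond breaks, a carbon-nitrogen single bond becomes a double bond and a carbon-carbon double bond becomes a single bond; the class of this step holds steps that start from one molecule, taken from a public data set and computed anew, that share one pattern of such changes with it. In the steps of one class the same bonds change and the same ones share an atom; the members have at most 9 non-hydrogen atoms. The reactant is neutral and open-chained, with six carbons and two nitrogens among its eight non-hydrogen atoms, and the product as drawn is an isomer of it. The atoms C1, N6, C7 and C4 make up a chain, and the methyl carbon C2 stands on one end of that chain in the reactant and on the other end in the product. C2-C4 forms and C1-C2 breaks in the same step, and C7-C4 drops to a single bond. New in the product are a double bond from N6 to C7 and two formal charges on neighbouring atoms. C4 now bears two methyl groups, a hydrogen and C7. N6 bears the positive charge and a hydrogen. C1 bears the negative charge, the amino group and a hydrogen. Gas phase, electronic energies, barriers from the minimum at the reactant end of the path; the geometries come from B3LYP-D3(BJ)/def2-SVP. At B3LYP/def2-SVP this step's barrier is 91.5 kcal/mol, at B3LYP-D3(BJ)/def2-SVP 89.2 kcal/mol: a move by -2.3 kcal/mol. For that change the class's median is -1.1 kcal/mol over 38 steps computed alike; eight of ten lie between -2.3 kcal/mol and +0.2 kcal/mol; this step lies at the lower edge of that span. Here the allowance outweighs the class's median move, -1.1 kcal/mol; for a next step of this class computed alike, add the class's median to its barrier at B3LYP/def2-SVP and allow 1.3 kcal/mol either way for the barrier at B3LYP-D3(BJ)/def2-SVP: of the steps counted, eight of ten or more bear that out. With nothing added this step's barriers at B3LYP/def2-SVP and at B3LYP-D3(BJ)/def2-SVP lie 2.3 kcal/mol apart; the sum with the median, 90.4 kcal/mol, is 1.2 kcal/mol off, within the allowance. The 38 steps counted include this step.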